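`C1C[C:3](=[O+:8][O-:7])C1.C1CC(C[SH:9])C1`

Start with what you can read off the drawing: C3 carries an oxygen chain, and S9 carries a hydrogen and a methylene group, as you see in `C1C[C:3](=[O+:8][O-:7])C1.C1CC(C[SH:9])C1>>C1CC(C[S:9][C:3]2([O:8][OH:7])CCC2)C1`. As drawn, from left to right, this step is an addition of the S-H bond of a single thiol molecule across a carbonyl oxide, computed in the gas phase.

What is each molecule? The carbonyl oxide is a cyclobutane ring. One of its ring carbons, C3, is double-bonded to O8. O8 bears a formal positive charge and is bonded to O7, which bears a formal negative charge. The thiol is a second cyclobutane ring with a methylene group on one ring carbon. That methylene group carries S9, and S9 carries H9.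

And what do you find on the right? You find one molecule built from the two reactants. Which bonds are new? C3-S9 forms, and O7-H9 forms. Which bond is gone? S9-H9 breaks, and H9 passes from S9 to O7. C3-O8 drops to a single bond, and neither oxygen bears a formal charge in the product. What does C3 carry now? It has four single bonds: one to S9, one to O8 and two to its ring neighbours. O8, O7 and H9 make up a hydroperoxide group on C3, and S9 is now a thioether sulfur between C3 and the methylene group.

The comparison is of electronic energies in the gas phase; both levels are run on one set of geometries, from B3LYP-D3(BJ)/def2-SVP; a reaction energy is the difference between the separate, relaxed molecules of the two sides. The reaction energy of this step is -50.3 kcal/mol at M06-2X/def2-TZVP, -49.5 kcal/mol at ωB97M-V/def2-TZVP: a shift of +0.8 kcal/mol. Among the 92 steps counted for this class, the same change of level shifts the reaction energy by +0.9 kcal/mol in the median, by +0.7 kcal/mol to +1.2 kcal/mol in eight of ten; not among those counted, this step lies inside that span. As to a further step of the class, add 0.9 kcal/mol to its reaction energy at M06-2X/def2-TZVP to estimate the one at ωB97M-V/def2-TZVP, usually to within 0.3 kcal/mol, as far as that span reaches from the median; that margin is on the change of level alone. Worked on this step, -50.3 kcal/mol plus 0.9 kcal/mol makes -49.4 kcal/mol; at ωB97M-V/def2-TZVP the calculation gives -49.5 kcal/mol; the two values lie 0.1 kcal/mol apart, inside the margin; the rule aside, 0.8 kcal/mol separates the value at M06-2X/def2-TZVP from the value at ωB97M-V/def2-TZVP.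

How often such an estimate holds was counted on some computed cases of the class; for further cases it may hold less often.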